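Student: When somebody quotes the barrier for this cycloaddition, which number do they mean?

Tutor: Start with the structures. The diene `[CH2:6]=[CH:9]/[CH:5]=[CH:2]/C` carries a methyl group on C2, while its other end, C6, is a plain methylene carbon. The partner `C[N:7]=[O:3]` has a methyl group on N7, and O3 bears nothing. In the product `C[C@H:2]1[CH:5]=[CH:9][CH2:6][N:7](C)[O:3]1` the new bonds C6-N7 and C2-O3 close a ring, and the reacting atoms form a ring of six atoms at the endo transition state. C6-C9 and C5-C2 drop to single bonds, C9-C5 rises to a double bond, and N7-O3 drops to a single bond.

From the structures alone, the forecaster reasoned that the nitrogen-oxygen pi bond is weak and that trading it for two sigma bonds to carbon makes this partner very reactive. It reasoned that turning the diene into its cisoid form would cost some energy, and it thought that the methyl group on the diene should help. The barrier was therefore expected to lie below that of a hydrocarbon cycloaddition. The forecaster argued that the reaction energy should be strongly negative, because two sigma bonds would replace two pi bonds.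

Now the convention: energies are given in electronic energy at ωB97M-V/def2-TZVP//B3LYP-D3(BJ)/def2-SVP in the gas phase, unless something else is named, and a barrier is counted from the separated molecules. For this saddle point the calculation finds a 13.0 kcal/mol barrier in electronic energy above the separated molecules at ωB97M-V/def2-TZVP//B3LYP-D3(BJ)/def2-SVP in the gas phase. On that height, the blind forecast of 9.0 kcal/mol for the barrier in electronic energy above the separated molecules at ωB97M-V/def2-TZVP//B3LYP-D3(BJ)/def2-SVP in the gas phase lies 4.0 kcal/mol under the calculated value. Across the whole step it gives a reaction energy in electronic energy between the separate, relaxed molecules of the two sides at ωB97M-V/def2-TZVP//B3LYP-D3(BJ)/def2-SVP in the gas phase that comes to -36.4 kcal/mol. The blind forecast of -32.0 kcal/mol for the reaction energy in electronic energy between the separate, relaxed molecules of the two sides at ωB97M-V/def2-TZVP//B3LYP-D3(BJ)/def2-SVP in the gas phase lies 4.4 kcal/mol over the calculated value.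

The starting point of the count is the next choice. The two molecules also form a complex, and from there the same saddle point has a 14.0 kcal/mol barrier in electronic energy above the complex of the two partners at ωB97M-V/def2-TZVP//B3LYP-D3(BJ)/def2-SVP in the gas phase. With the geometry's own method, counted from the complex of the two partners the barrier in electronic energy at B3LYP-D3(BJ)/def2-SVP in the gas phase is 2.4 kcal/mol higher than counted from the separated molecules. One caution: in a basis of this size each partner borrows the other's basis functions once the two are close, which lowers the complex and the transition state by a few kcal/mol against the separated molecules (basis-set superposition).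

Then comes the level of theory, on unchanged geometries: the barrier in electronic energy above the separated molecules in the gas phase, always with the saddle point and the minima on both sides as optimised at B3LYP-D3(BJ)/def2-SVP, comes to 3.7 kcal/mol at B3LYP-D3(BJ)/def2-SVP, 3.5 kcal/mol at B3LYP-D3(BJ)/6-31G(d), 11.9 kcal/mol at M06-2X/def2-TZVP, 3.1 kcal/mol at PBE0-D3(BJ)/def2-SVP and 13.0 kcal/mol at ωB97M-V/def2-TZVP. Set against the geometry's own level, in electronic energy in the gas phase, the change from B3LYP-D3(BJ)/def2-SVP to M06-2X/def2-TZVP//B3LYP-D3(BJ)/def2-SVP raises the barrier, counted from the separated molecules, by 8.2 kcal/mol. For the other basis set, in electronic energy in the gas phase, the change from B3LYP-D3(BJ)/def2-SVP to B3LYP-D3(BJ)/6-31G(d)//B3LYP-D3(BJ)/def2-SVP moves the barrier, counted from the separated molecules, by 0.2 kcal/mol, which counts as about the same. Finally, in electronic energy in the gas phase, the change from B3LYP-D3(BJ)/def2-SVP to PBE0-D3(BJ)/def2-SVP//B3LYP-D3(BJ)/def2-SVP moves the barrier, counted from the separated molecules, by 0.6 kcal/mol, which counts as about the same.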